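I start at the reactant end of the path. Two separate molecules stand there, and the new bonds do not exist yet. The reaction as drawn is `CC(=O)[C:1]#[N+:6][N-:3]C.COB(OC)[C:2]#[CH:9]>>COB(OC)[c:2]1[c:1](C(C)=O)[n:6][n:3](C)[cH:9]1`. As drawn, from left to right, this step is a 1,3-dipolar cycloaddition of a nitrile imine to an alkyne.

I take the left partner. C1 carries the acetyl group and has a triple bond to N6. N6 bears the positive formal charge. N3 is bonded to N6, bears the negative formal charge and carries a methyl group. The chain of C1, N6 and N3 is the three-atom unit. Now the right partner. C2 and C9 share a triple bond. C2 carries the boron atom with its two methoxy groups. C9 carries one hydrogen.

On the right of the arrow stands a ring of five atoms: C1, N6, N3, C9 and C2. I read the new links off that ring. C1 is joined to C2. N3 is joined to C9. Two bonds form, C1-C2 and N3-C9. I commit to that pairing: the carbon end of the chain meets C2, and the nitrogen end meets C9. The acetyl group stays on C1, the boron stays on C2, and the methyl group stays on N3. In the ring, C9 keeps its hydrogen.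

I fix my terms now. What follows is electronic energy at B3LYP-D3(BJ)/def2-SVP in the gas phase wherever nothing else is named, with each barrier counted from the complex of the two partners. Charges are IAO charges and bond orders are Wiberg bond orders in the IAO basis.

Now to the path itself. I look at C1-C2 and N3-C9. At 1% of the stretch of the path in which the bonds change the electronic energy at B3LYP-D3(BJ)/def2-SVP in the gas phase is 8.4 kcal/mol above the complex of the two partners, with C1-C2 at 2.62 Å (bond order 0.07), N3-C9 at 2.67 Å (0.07).

Where does the transition state lie? The transition state lies at 18% of the stretch of the path in which the bonds change.

How high is that point? The calculation gives a barrier above the complex of the two partners, in electronic energy at B3LYP-D3(BJ)/def2-SVP in the gas phase that comes to 10.1 kcal/mol. Beside it stands a barrier above the complex of the two partners, in electronic energy at ωB97M-V/def2-TZVP//B3LYP-D3(BJ)/def2-SVP in the gas phase that comes to 11.9 kcal/mol.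

How far have the two forming bonds come at the transition state? The two forming bonds have made 13% of their change in bond order at the transition state, on average: by that measure (under 40% early, over 60% late) it is early; where it lies on the way, in per cent of the stretch, is another measure.

I note the overall form of the profile. The path has a single stage.

Do C1-C2 and N3-C9 change together or one after the other? Along the path N3-C9 lags behind C1-C2.

At what point on the stretch does each new bond reach the middle of its change? C1-C2 has made half of its change by 44% of the stretch of the path in which the bonds change, and N3-C9 has made half of its change by 61% of that stretch.

I return to C1-C2 and N3-C9 once more. At 75% of the stretch of the path in which the bonds change the electronic energy at B3LYP-D3(BJ)/def2-SVP in the gas phase is 41.5 kcal/mol below the complex of the two partners, with C1-C2 at 1.49 Å (bond order 1.08), N3-C9 at 1.90 Å (0.82). At 75% of that stretch the path is not yet at its end: the energy there lies 59.6 kcal/mol above the minimum at the product end of the path. The calculation gives a reaction energy of -101.1 kcal/mol between the minima at the two ends of the path, in electronic energy at B3LYP-D3(BJ)/def2-SVP in the gas phase.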